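`Br/[CH:9]=[CH:8]/[CH:7]=[CH2:5].O=C[C:6](Br)=[CH2:1]`

What has to be made here, and what has to give way? Two bonds form: C5-C6 is a new bond, and C9-C1 is a new bond. Within the diene `[CH2:5]=[CH:7]/[CH:8]=[CH:9]/Br`, C5-C7 drops to a single bond and C8-C9 drops to a single bond, while C7-C8 rises to a double bond. In the partner `[CH2:1]=[C:6](Br)C=O`, C6-C1 drops to a single bond. With labels the whole step is `Br/[CH:9]=[CH:8]/[CH:7]=[CH2:5].O=C[C:6](Br)=[CH2:1]>>O=C[C@:6]1(Br)[CH2:5][CH:7]=[CH:8][C@@H:9](Br)[CH2:1]1`. C6 carries a bromine and the aldehyde group, C9 carries the other bromine, and the product `O=C[C@]1(Br)CC=C[C@@H](Br)C1` is a cyclohexene as drawn.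

What shape does the saddle point take? The reacting atoms form a ring of six atoms there, the diene is s-cis, and the approach is exo.

Before any energy is quoted, a sceptic asks what the number refers to. The convention is this: the level is B3LYP-D3(BJ)/def2-SVP in the gas phase and the energies are given in electronic energy, unless something else is named; a barrier is counted from the separated molecules. The saddle point and the minima on both sides were optimised at that level; every other level named below is a single point on those structures.

How far does the barrier of this step depend on the level that evaluates it? Which way does each change of level push it, and by how much? The shifts come before the barriers themselves.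

Two other levels are at hand. For the one, in electronic energy in the gas phase, the change from B3LYP-D3(BJ)/def2-SVP to M06-2X/6-31G(d)//B3LYP-D3(BJ)/def2-SVP raises the barrier, counted from the separated molecules, by 3.1 kcal/mol. For the other, in electronic energy in the gas phase, the change from B3LYP-D3(BJ)/def2-SVP to ωB97X-D/def2-TZVP//B3LYP-D3(BJ)/def2-SVP raises the barrier, counted from the separated molecules, by 8.3 kcal/mol.

What, then, are the barriers that stand behind these shifts? In the same order of levels, with the saddle point and the minima on both sides kept as optimised at B3LYP-D3(BJ)/def2-SVP, the barrier in electronic energy above the separated molecules in the gas phase comes to 10.7 kcal/mol at B3LYP-D3(BJ)/def2-SVP, 13.8 kcal/mol at M06-2X/6-31G(d) and 18.9 kcal/mol at ωB97X-D/def2-TZVP.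

And what does the step give back once the two new bonds are closed? The geometry's own level yields a reaction energy in electronic energy between the separate, relaxed molecules of the two sides at B3LYP-D3(BJ)/def2-SVP in the gas phase that comes to -49.2 kcal/mol. The next level in the order has a reaction energy in electronic energy between the separate, relaxed molecules of the two sides at M06-2X/6-31G(d)//B3LYP-D3(BJ)/def2-SVP in the gas phase that comes to -54.3 kcal/mol. The remaining one comes out with a reaction energy in electronic energy between the separate, relaxed molecules of the two sides at ωB97X-D/def2-TZVP//B3LYP-D3(BJ)/def2-SVP in the gas phase that comes to -47.8 kcal/mol.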